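`CO[C:8]([O:7][C@@H:2](C=O)[CH:3]=[CH2:5])=[CH2:6]`

A: Start with the ring of atoms in which the bonds change: C8, O7, C2, C3, C5 and C6. In `CO[C:8]([O:7][C@@H:2](C=O)[CH:3]=[CH2:5])=[CH2:6]` these six atoms make an open chain, with C6 and C5 as its two methylene ends.
B: Read the chain out for me.
A: C6 is double-bonded to C8, which also bears the methoxy group. C8 is joined through O7 to C2, the carbon that bears the aldehyde group. C2 bears the vinyl group made of C3 and C5.
B: And the changes?
A: C6-C5 forms and O7-C2 breaks. C8-O7 rises to a double bond, and so does C2-C3. C6-C8 drops to a single bond, and so does C3-C5. That leads to `CO[C:8](=[O:7])[CH2:6][CH2:5]/[CH:3]=[CH:2]/C=O`, a methyl ester with an enal at the other end of the chain.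
B: What shape does the saddle point take?
A: There the reacting atoms form a ring of six atoms, a boat, with the aldehyde carbonyl s-cis to the forming C2-C3 double bond.
B: Then the open questions. How high is the barrier at the level that found the geometries? What do other levels give as single points on those same geometries, the saddle point's and the minima's?
A: The convention comes before any number: the level is B3LYP-D3(BJ)/def2-SVP in the gas phase and the energies are given in electronic energy, unless something else is named; a barrier is counted from the reactant at its lowest located minimum.
B: Begin with the geometries' own level.
A: For the climb to the boat the calculation finds an 18.9 kcal/mol barrier in electronic energy above the reactant at its lowest located minimum at B3LYP-D3(BJ)/def2-SVP in the gas phase. Across the step it finds a reaction energy of -42.0 kcal/mol in electronic energy between the separate, relaxed molecules of the two sides at B3LYP-D3(BJ)/def2-SVP in the gas phase.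
B: Next the level with the related name.
A: That single point yields a 19.4 kcal/mol barrier in electronic energy above the reactant at its lowest located minimum at B3LYP/6-31G(d)//B3LYP-D3(BJ)/def2-SVP in the gas phase. The step comes with a reaction energy of -43.4 kcal/mol in electronic energy between the separate, relaxed molecules of the two sides at B3LYP/6-31G(d)//B3LYP-D3(BJ)/def2-SVP in the gas phase.
B: How large is the shift?
A: Set against B3LYP-D3(BJ)/def2-SVP, B3LYP/6-31G(d)//B3LYP-D3(BJ)/def2-SVP moves the barrier, counted from the reactant at its lowest located minimum, by 0.6 kcal/mol, which counts as about the same, both in electronic energy in the gas phase.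
B: And the third level?
A: Here the computed result is a 26.3 kcal/mol barrier in electronic energy above the reactant at its lowest located minimum at M06-2X/6-31G(d)//B3LYP-D3(BJ)/def2-SVP in the gas phase. For the whole step it returns a reaction energy of -40.6 kcal/mol in electronic energy between the separate, relaxed molecules of the two sides at M06-2X/6-31G(d)//B3LYP-D3(BJ)/def2-SVP in the gas phase.
B: Which way is that shift, and by how much?
A: Set against B3LYP-D3(BJ)/def2-SVP, M06-2X/6-31G(d)//B3LYP-D3(BJ)/def2-SVP raises the barrier, counted from the reactant at its lowest located minimum, by 7.5 kcal/mol, both in electronic energy in the gas phase.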